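I start with what is drawn. `Cl[c:9]1o[cH:5][cH:6][cH:8]1` is a five-membered ring with a chlorine on C9. The ring oxygen sits next to C9 and joins it to C5, and C5 carries a hydrogen. `COC(OC)[CH:7]=[O:4]` has a carbonyl group, C7 double-bonded to O4. C7 carries a hydrogen and the dimethoxymethyl group.

Now the fork. The ring ends C5 and C9 must each take one end of the carbonyl group, and that can happen in two ways. The ortho pairing makes C9-C7 and C5-O4, as in `Cl[c:9]1o[cH:5][cH:6][cH:8]1.COC(OC)[CH:7]=[O:4]>>COC(OC)[C@@H:7]1[C@:9]2(Cl)O[C@@H:5]([CH:6]=[CH:8]2)[O:4]1`. The meta pairing makes C5-C7 and C9-O4, as in `Cl[c:9]1o[cH:5][cH:6][cH:8]1.COC(OC)[CH:7]=[O:4]>>COC(OC)[C@H:7]1[C@@H:5]2O[C@@:9](Cl)([CH:8]=[CH:6]2)[O:4]1`. Each pairing comes as exo and as endo, which gives four paths. All four make two new bonds. In all four, C7-O4 drops to a single bond. C6-C8 rises to a double bond. C5-C6 drops to a single bond, and so does C8-C9.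

What would the structures lead one to expect? The forecaster reasoned that C7 would be the electrophilic end and O4 the nucleophilic end. The forecaster reasoned that chlorine on C9 would push density toward C5. The forecaster expected that C5 would be the better carbon to bond to C7. The forecaster expected that O4 would then close onto C9, flanked by the ring oxygen and the chlorine. The forecaster argued that the ortho pairing would force C7 onto the halogenated end, so both ortho paths should sit higher. The forecaster reasoned that the dimethoxymethyl group would pay a penalty in the endo arrangement, so exo should lie lower within each pairing. The endo ortho path should carry both penalties.

What follows is electronic energy at ωB97M-V/def2-TZVP on geometries from B3LYP-D3(BJ)/def2-SVP in the gas phase, with each barrier counted from the separated molecules, wherever nothing else is named. On the four barriers, the blind forecast that the barriers would rise in the order the exo meta path, the endo meta path, the exo ortho path and the endo ortho path holds as far as the calculation tells them apart: in rising order of the barrier in electronic energy above the separated molecules at ωB97M-V/def2-TZVP//B3LYP-D3(BJ)/def2-SVP in the gas phase: the endo meta path, 19.6 kcal/mol, and the exo meta path, 19.8 kcal/mol, about the same; the endo ortho path, 21.4 kcal/mol, and the exo ortho path, 22.1 kcal/mol, about the same.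

I put the two meta paths side by side. The barrier in electronic energy above the separated molecules at ωB97M-V/def2-TZVP//B3LYP-D3(BJ)/def2-SVP in the gas phase of the exo meta path and that of the endo meta path lie 0.2 kcal/mol apart, which counts as about the same. For this pair, the endo meta path and the exo meta path lie too close to name a winner. Now I cross between the pairings. The barrier in electronic energy above the separated molecules at ωB97M-V/def2-TZVP//B3LYP-D3(BJ)/def2-SVP in the gas phase of the endo ortho path lies 1.8 kcal/mol above that of the endo meta path. Over all four I note a range of 2.5 kcal/mol between the lowest and the highest value of the barrier in electronic energy above the separated molecules at ωB97M-V/def2-TZVP//B3LYP-D3(BJ)/def2-SVP in the gas phase in the series.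

Next I look inside the transition states. The bond orders are of Wiberg's kind, in the IAO basis, at B3LYP-D3(BJ)/def2-SVP. As for their place on the path, the transition state is central in all four paths.

I begin with the ortho pairing. C9-C7 stands at 58% of its change in bond order at the transition state of the exo ortho path, and C5-O4 stands at 41% of its change in bond order. C9-C7 stands at 59% of its change in bond order at the transition state of the endo ortho path, and C5-O4 stands at 41% of its change in bond order.

Now the meta pairing. C5-C7 stands at 64% of its change in bond order at the transition state of the endo meta path, and C9-O4 stands at 35% of its change in bond order. I commit to that comparison: at the transition state of the endo meta path, C5-C7 is further along than C9-O4. C5-C7 stands at 63% of its change in bond order at the transition state of the exo meta path, and C9-O4 stands at 34% of its change in bond order. The same question again: at the transition state of the exo meta path, C9-O4 is less advanced than C5-C7.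

How evenly do the two new bonds grow on each path? In rising order of the synchronicity at the transition state: the exo meta path, 0.70, and the endo meta path, 0.71, about the same; the endo ortho path, 0.82, and the exo ortho path, 0.83, about the same.

That leaves the two ends of each reaction, the separate molecules and the product. I note a reaction energy on the exo meta path of -5.6 kcal/mol in electronic energy between the separate, relaxed molecules of the two sides at ωB97M-V/def2-TZVP//B3LYP-D3(BJ)/def2-SVP in the gas phase. Beside it stands a reaction energy on the endo meta path of -4.7 kcal/mol in electronic energy between the separate, relaxed molecules of the two sides at ωB97M-V/def2-TZVP//B3LYP-D3(BJ)/def2-SVP in the gas phase. For the ortho pairing I write down a reaction energy on the exo ortho path of -3.8 kcal/mol in electronic energy between the separate, relaxed molecules of the two sides at ωB97M-V/def2-TZVP//B3LYP-D3(BJ)/def2-SVP in the gas phase. Next to that comes a reaction energy on the endo ortho path of -2.2 kcal/mol in electronic energy between the separate, relaxed molecules of the two sides at ωB97M-V/def2-TZVP//B3LYP-D3(BJ)/def2-SVP in the gas phase.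

Does the reaction energy go along with the barrier here?

Among the four paths, in every pair that differs in both, the lower barrier in electronic energy above the separated molecules at ωB97M-V/def2-TZVP//B3LYP-D3(BJ)/def2-SVP in the gas phase goes with the lower reaction energy between the separate, relaxed molecules of the two sides; in one further pair the barrier differs though the reaction energy does not.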